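Let me look at the step as drawn: `CN(C)C(=O)[C@@:8]1([N+:6](=[O:7])[O-:4])CCCC[CH2:2]1>>CN(C)C(=O)[C:8]1=[CH:2]CCCC1.[N:6](=[O:7])[OH:4]`. I start with the bonds that must change. H2-O4 forms. H2-C2 breaks. C8-N6 breaks. C2-C8 rises to a double bond.

As drawn, from left to right, this step is a five-centre loss of nitrous acid from a nitroalkane.

Now I read the reactant. It has a six-membered carbon ring. C8 is a ring carbon, and it carries two groups: the dimethylamide group and the nitro group, through N6. C2 is the ring neighbour of C8, and it bears H2. O4 is an oxygen of the nitro group. So H2 has to pass from the ring to that oxygen, and the nitro group has to leave the ring. The dimethylamide group stays on C8, now at one end of the ring double bond.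

The saddle point of this step and the minima on both sides were optimised at B3LYP-D3(BJ)/def2-SVP. Every other level here is a single point on those structures. I have three open questions. How high is the barrier at each level? What reaction energy does each level give? How far does each barrier stand from the one at the level of the geometry?

Unless something else is named, an energy here is an electronic energy at B3LYP-D3(BJ)/def2-SVP in the gas phase and a barrier is counted from the reactant at its lowest located minimum.

I begin with the level of the geometry. The calculation gives a 49.3 kcal/mol barrier at B3LYP-D3(BJ)/def2-SVP in the gas phase, in electronic energy, above the reactant at its lowest located minimum. I keep the structures and take the next level. Here I get a 46.8 kcal/mol barrier at B3LYP-D3(BJ)/def2-TZVP//B3LYP-D3(BJ)/def2-SVP in the gas phase, in electronic energy, above the reactant at its lowest located minimum. Another level on those structures yields a 49.5 kcal/mol barrier at PBE0-D3(BJ)/def2-TZVP//B3LYP-D3(BJ)/def2-SVP in the gas phase, in electronic energy, above the reactant at its lowest located minimum. The fourth level brings a 54.1 kcal/mol barrier at ωB97X-D/def2-SVP//B3LYP-D3(BJ)/def2-SVP in the gas phase, in electronic energy, above the reactant at its lowest located minimum. The final level has a 51.7 kcal/mol barrier at ωB97X-D/def2-TZVP//B3LYP-D3(BJ)/def2-SVP in the gas phase, in electronic energy, above the reactant at its lowest located minimum.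

Now the reaction energies, in the same order of levels. I start with a reaction energy of 23.8 kcal/mol at B3LYP-D3(BJ)/def2-SVP in the gas phase, in electronic energy, between the separate, relaxed molecules of the two sides. Then I have a reaction energy of 15.4 kcal/mol at B3LYP-D3(BJ)/def2-TZVP//B3LYP-D3(BJ)/def2-SVP in the gas phase, in electronic energy, between the separate, relaxed molecules of the two sides. Next comes a reaction energy of 20.5 kcal/mol at PBE0-D3(BJ)/def2-TZVP//B3LYP-D3(BJ)/def2-SVP in the gas phase, in electronic energy, between the separate, relaxed molecules of the two sides. The fourth entry is a reaction energy of 25.8 kcal/mol at ωB97X-D/def2-SVP//B3LYP-D3(BJ)/def2-SVP in the gas phase, in electronic energy, between the separate, relaxed molecules of the two sides. I close this round with a reaction energy of 18.2 kcal/mol at ωB97X-D/def2-TZVP//B3LYP-D3(BJ)/def2-SVP in the gas phase, in electronic energy, between the separate, relaxed molecules of the two sides.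

That leaves the third question. I go back to the barriers and take the levels one at a time. With B3LYP-D3(BJ)/def2-SVP as the reference, B3LYP-D3(BJ)/def2-TZVP//B3LYP-D3(BJ)/def2-SVP gives a barrier, counted from the reactant at its lowest located minimum, that is 2.5 kcal/mol lower, in electronic energy in the gas phase. Next, with B3LYP-D3(BJ)/def2-SVP as the reference, PBE0-D3(BJ)/def2-TZVP//B3LYP-D3(BJ)/def2-SVP moves the barrier, counted from the reactant at its lowest located minimum, by no more than 0.2 kcal/mol, in electronic energy in the gas phase: the two values count as about the same. I move on to the fourth level: with B3LYP-D3(BJ)/def2-SVP as the reference, ωB97X-D/def2-SVP//B3LYP-D3(BJ)/def2-SVP gives a barrier, counted from the reactant at its lowest located minimum, that is 4.8 kcal/mol higher, in electronic energy in the gas phase. And for the final level, with B3LYP-D3(BJ)/def2-SVP as the reference, ωB97X-D/def2-TZVP//B3LYP-D3(BJ)/def2-SVP gives a barrier, counted from the reactant at its lowest located minimum, that is 2.4 kcal/mol higher, in electronic energy in the gas phase.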